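Start with the bonds to be made and broken, named by their atom labels, in this reaction: `C=C/[CH:3]=[N+:4](/C)[CH2-:1].NC(=O)[CH:6]=[CH2:5]>>C=C[C@H:3]1[N:4](C)[CH2:1][C@@H:6](C(N)=O)[CH2:5]1`. As drawn, from left to right, this step is a 1,3-dipolar cycloaddition of an azomethine ylide to an alkene. Two bonds form, C3-C5 and C1-C6. Nothing is broken outright in the drawing. C5-C6 drops to a single bond. The double bond that joins C3 to the positive nitrogen N4 is also gone in the drawn product.

Now the two molecules. In the ylide `C=C/[CH:3]=[N+:4](\[CH2-:1])C`, N4 carries the positive charge and a methyl group. C1 is a methylene end with the negative charge, drawn with a single bond to N4. C3 bears one hydrogen and a vinyl group. That vinyl group stays out of the bond changes: its double bond stands untouched in the product. In the alkene `[CH2:5]=[CH:6]C(N)=O`, C5 is a bare methylene end with two hydrogens, and C6 bears one hydrogen and the primary amide group, attached through the amide carbon. The amide group also comes through unchanged.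

The pairing of the ends is fixed by the labels: C3, with its vinyl group, bonds to the bare end C5, and C1 bonds to C6, the carbon with the amide group.

New in the product `C=C[C@@H:3]1[CH2:5][C@H:6](C(N)=O)[CH2:1][N:4]1C` is a five-membered ring with one nitrogen in it, made up of C3, N4, C1, C6 and C5. Both formal charges are gone, and N4 is a neutral amine nitrogen that keeps its methyl group. C3 and C6 are new stereocentres, each drawn with a defined configuration.

Gas phase, electronic energies, barriers from the complex of the two partners; the geometries come from B3LYP-D3(BJ)/def2-SVP. This step's numbers are for its exo transition state. The two molecules first bind to a complex that lies 9.6 kcal/mol below them at B3LYP-D3(BJ)/def2-SVP; the saddle point lies above that complex and 6.6 kcal/mol below the separated molecules: hence the barriers here count from the complex. Keep basis-set superposition in mind: with a double-zeta basis, partners that sit close use each other's basis functions, so the complex and the saddle point both come out a few kcal/mol too low relative to the separated molecules. The barrier of this step: 3.0 kcal/mol at B3LYP-D3(BJ)/def2-SVP; 4.0 kcal/mol at B3LYP-D3(BJ)/def2-TZVP; the move, +1.0 kcal/mol. Of its class 308 steps are computed alike: for them that move has a median of +1.4 kcal/mol, and eight of ten lie between +0.8 kcal/mol and +1.9 kcal/mol: this step lies inside that span. In eight of ten or more of these steps the class's median, added to the barrier at B3LYP-D3(BJ)/def2-SVP, gave the barrier at B3LYP-D3(BJ)/def2-TZVP to within 0.6 kcal/mol: on a next step of the class computed alike allow for that much. For this step too the sum came within the allowance: 4.4 kcal/mol, 0.4 kcal/mol from its barrier at B3LYP-D3(BJ)/def2-TZVP; with nothing added the two barriers lie 1.0 kcal/mol apart; this step is one of the 308 steps counted.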